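`C/[N:4]=[N+:6](\[C:3](=O)O)[CH-:2]C`

Which of the bonds C2-C3 and C3-N6 has to be made and which has to be broken in the step `C/[N:4]=[N+:6](\[C:3](=O)O)[CH-:2]C>>C/[N:4]=[N:6]/[CH:2](C)[C:3](=O)O`? Sorted by what happens to the bonds, this step stands with steps that start from one molecule, from a public data set, recomputed at one level, in which likewise a carbon-carbon bond forms and a carbon-nitrogen bond breaks. In the steps of one class the same bonds change and the same ones share an atom; the members have at most 10 non-hydrogen atoms.

C2-C3 is the bond to be made and C3-N6 is the bond to be broken. The reactant is one open-chain molecule with two formal charges, plus on N6 and minus on C2. N6 has three neighbours, C2, C3 and N4, and it is joined to N4 by a double bond. C3 is the carbon of a carboxylic acid group, with one doubly bonded oxygen and one hydroxyl oxygen, and in the reactant this group stands on N6. C2 bears a methyl group and one hydrogen, and N4 bears a methyl group. At the saddle point C2, C3 and N6 form a three-membered ring, with N4 outside it. The product carries no formal charges. Its new bond is C2-C3: C2 now bears the carboxylic acid group beside its methyl group and its hydrogen, and N6 now has two neighbours, C2 and N4.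

In this class one molecule passes through the saddle point; its barriers here are measured from the minimum at the reactant end of the path, at B3LYP-D3(BJ)/def2-SVP, gas phase, on that level's own geometries and harmonic frequencies. At absolute zero the vibrations still hold energy, the zero-point energy; its change up to the saddle point corrects the electronic barrier. This step's barrier is 23.0 kcal/mol in electronic energy and 22.0 kcal/mol with zero-point energy: a correction of -1.0 kcal/mol. Among 135 steps of this class the correction runs from -2.8 kcal/mol to -1.0 kcal/mol in four cases of five, with -1.7 kcal/mol as its median; the step told here lies at the upper end of that range. The rule to carry over: electronic barrier less 1.7 kcal/mol gives the barrier with zero-point energy, within 1.1 kcal/mol for at least four in five counted steps. Here: 23.0 kcal/mol less 1.7 kcal/mol leaves 21.3 kcal/mol, against 22.0 kcal/mol computed: 0.7 kcal/mol apart, inside the margin.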